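`COC(OC)[C@H:3]1[N:6]=[C:7](OC)[CH2:9]1`

A methoxy group sits on C7 and a dimethoxymethyl group on C3 in the reaction as drawn: `COC(OC)[C@H:3]1[N:6]=[C:7](OC)[CH2:9]1>>COC(OC)/[CH:3]=[N:6]\[C:7](OC)=[CH2:9]`. As drawn, from left to right, this step is a four-electron ring opening of a 1-azetine.

The reactant, `CO[C:7]1=[N:6][C@H:3](C(OC)OC)[CH2:9]1`, holds a ring of four atoms: one nitrogen and three carbons. Going round it, C3 is bonded to N6, N6 carries a double bond to C7, C7 is bonded to C9, and C9 is bonded back to C3. C3 is the stereocentre of the molecule as drawn. It bears one hydrogen and the dimethoxymethyl group, whose own carbon holds two methoxy groups and one hydrogen. That carbon stands outside the ring, and none of its bonds changes. C7 bears the methoxy group through its oxygen and carries no hydrogen. C9 is a plain methylene carbon with two hydrogens and no other substituent. N6 bears nothing beyond its two ring neighbours.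

The bonds that change all lie in the ring. C3-C9 breaks, and the ring opens there. C7-N6 drops to a single bond. C7-C9 rises to a double bond. N6-C3 rises to a double bond. No atom or group leaves, and none shifts to another atom.

The product is `[CH2:9]=[C:7](/[N:6]=[CH:3]\C(OC)OC)OC`, an open chain with the ring gone. C3 now bears its hydrogen and the dimethoxymethyl group on a doubly bonded carbon, so the stereocentre of the reactant is gone as well. C7 keeps its methoxy group, and C9 is now a methylene end.

The geometries come from B3LYP-D3(BJ)/def2-SVP; the barriers, electronic energies in the gas phase, count from the reactant at its lowest located minimum. This step's barrier reads 41.6 kcal/mol at B3LYP-D3(BJ)/def2-SVP and 44.8 kcal/mol at ωB97M-V/def2-TZVP, a move by +3.2 kcal/mol. The class's own record, 328 steps computed alike: a median move of +3.7 kcal/mol, eight of ten from +2.7 kcal/mol to +5.3 kcal/mol: this step lies inside that span. In eight of ten or more of these steps the class's median, added to the barrier at B3LYP-D3(BJ)/def2-SVP, gave the barrier at ωB97M-V/def2-TZVP to within 1.6 kcal/mol: on a next step of the class computed alike allow for that much. Tried on this step: 45.3 kcal/mol expected, 44.8 kcal/mol found at ωB97M-V/def2-TZVP: off by 0.5 kcal/mol, inside the allowance.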